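`COC/[C:7](C)=[S+:6]/[O-:8].COC(=O)[CH:5]=[CH2:4]`

Start at C7, the carbon of the carbon-sulfur double bond. In all six molecules it bears a methyl group and one further group, and its sulfur S6 carries the oxygen O8, drawn with a positive charge on sulfur and a negative charge on oxygen. The partner throughout is methyl acrylate, `[CH2:4]=[CH:5]C(=O)OC`: C5 bears the ester group and C4 is the methylene end. The labelled reaction of the methoxymethyl member shows how the two molecules meet: `COC/[C:7](C)=[S+:6]/[O-:8].COC(=O)[CH:5]=[CH2:4]>>COC[C@@:7]1(C)[S:6][O:8][C@@H:5](C(=O)OC)[CH2:4]1`.

Which bonds change? Two new bonds form, C7-C4 and O8-C5, and they close a ring of five atoms: C7, S6, O8, C5 and C4. C7-S6 drops to a single bond, and C4-C5 drops to a single bond as well. The product of the methoxymethyl member, `COC[C@:7]1(C)[CH2:4][C@H:5](C(=O)OC)[O:8][S:6]1`, has the ester group on C5, and its C7 keeps both the methyl group and the methoxymethyl group.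

What differs from member to member? Only the group on C7, and C7 is one end of the new bond C7-C4. Three groups stand apart from the plain chains. The methoxymethyl group, in `COC/[C:7](C)=[S+:6]/[O-:8]`, has one oxygen on the carbon joined to C7. The cyclopropyl group, in `C/[C:7](=[S+:6]\[O-:8])C1CC1`, joins C7 through a carbon of a ring of three atoms. The 1,3-dioxolan-2-yl group, in `C/[C:7](=[S+:6]\[O-:8])C1OCCO1`, has two oxygens on the carbon joined to C7, both inside a ring of five atoms. The other three groups are open chains of carbon and hydrogen: ethyl in `CC/[C:7](C)=[S+:6]/[O-:8]`, propyl in `CCC/[C:7](C)=[S+:6]/[O-:8]` and isopropyl in `C/[C:7](=[S+:6]\[O-:8])C(C)C`. The ethyl and propyl groups join C7 through a methylene carbon, the isopropyl group through a carbon with two methyl groups.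

What should the six barriers do? The forecaster reasoned that a group pushing electron density into the carbon-sulfur double bond should bring the barrier down, and that a group pulling density away or pressing on C7 should push it up. The cyclopropyl group would be the best donor and compact as well, so the forecaster expected it to stand lowest. The forecaster thought that propyl would come next, with a barrier just below that of ethyl as the slightly better donor. The forecaster judged that isopropyl would land above ethyl, with its branching next to C7 outweighing its donation. Methoxymethyl was thought to sit above the plain alkyl groups, because its oxygen should withdraw density. With two oxygens and the greatest size, the 1,3-dioxolan-2-yl group should stand highest of the six.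

Now the six barriers. Energies are given in electronic energy at ωB97M-V/def2-TZVP//B3LYP-D3(BJ)/def2-SVP in the gas phase, unless something else is named, and a barrier is counted from the separated molecules. The blind forecast that the barriers would rise in the order the cyclopropyl member, the propyl member, the ethyl member, the isopropyl member, the methoxymethyl member and the 1,3-dioxolan-2-yl member stays open: the calculation does not settle it: in rising order of the barrier in electronic energy above the separated molecules at ωB97M-V/def2-TZVP//B3LYP-D3(BJ)/def2-SVP in the gas phase: the ethyl member, 18.8 kcal/mol, and the methoxymethyl member, 18.8 kcal/mol, and the 1,3-dioxolan-2-yl member, 19.0 kcal/mol, and the cyclopropyl member, 19.0 kcal/mol, and the propyl member, 19.1 kcal/mol, and the isopropyl member, 19.4 kcal/mol, about the same. The calculation finds a range of 0.6 kcal/mol between the lowest and the highest value of the barrier in electronic energy above the separated molecules at ωB97M-V/def2-TZVP//B3LYP-D3(BJ)/def2-SVP in the gas phase in the series.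

Which other quantity changes from member to member? The reaction energy is the one to try next. In rising order of the reaction energy in electronic energy between the separate, relaxed molecules of the two sides at ωB97M-V/def2-TZVP//B3LYP-D3(BJ)/def2-SVP in the gas phase: the 1,3-dioxolan-2-yl member, -35.7 kcal/mol; the methoxymethyl member, -31.3 kcal/mol, and the cyclopropyl member, -30.4 kcal/mol, about the same; the ethyl member, -29.2 kcal/mol, and the propyl member, -28.7 kcal/mol, and the isopropyl member, -28.2 kcal/mol, about the same.

Then the atom that carries the varied group. Charges and bond orders enter here: charges are IAO charges and bond orders are Wiberg bond orders in the IAO basis, at B3LYP-D3(BJ)/def2-SVP. In rising order of the charge on C7 at the reactant end of the path: the 1,3-dioxolan-2-yl member, -0.22 e, and the methoxymethyl member, -0.21 e, about the same; the ethyl member, -0.18 e, and the isopropyl member, -0.18 e, and the propyl member, -0.18 e, and the cyclopropyl member, -0.17 e, about the same. Across the series the barrier in electronic energy above the separated molecules at ωB97M-V/def2-TZVP//B3LYP-D3(BJ)/def2-SVP in the gas phase shows no usable straight-line relation with the charge on C7 at the reactant end of the path.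

Where along the path do the six saddle points stand? The transition state is early in all six members. The two distances to read are those of the new bonds. The optimised structures have C7-C4 at 2.08 Å and O8-C5 at 2.29 Å at the transition state of the methoxymethyl member, C7-C4 at 2.10 Å and O8-C5 at 2.27 Å at the transition state of the cyclopropyl member and C7-C4 at 2.11 Å and O8-C5 at 2.27 Å at the transition state of the 1,3-dioxolan-2-yl member. The open-chain groups come with C7-C4 at 2.07 Å and O8-C5 at 2.30 Å at the transition state of the ethyl member, C7-C4 at 2.07 Å and O8-C5 at 2.30 Å at the transition state of the propyl member and C7-C4 at 2.06 Å and O8-C5 at 2.29 Å at the transition state of the isopropyl member.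

How evenly do the two new bonds change? One number for each member answers that. The calculation assigns a synchronicity of 0.71 at the transition state of the methoxymethyl member, a synchronicity of 0.72 at the transition state of the cyclopropyl member and a synchronicity of 0.71 at the transition state of the 1,3-dioxolan-2-yl member. The open-chain groups bring a synchronicity of 0.69 at the transition state of the ethyl member, a synchronicity of 0.69 at the transition state of the propyl member and a synchronicity of 0.69 at the transition state of the isopropyl member.

Two members are worth a closer look at the bonds themselves. Two oxygens sit on the carbon joined to C7 in the 1,3-dioxolan-2-yl member. At the transition state of the 1,3-dioxolan-2-yl member, C7-C4 is further along than O8-C5, and the two forming bonds have made 36% of their change in bond order on average at the transition state of the 1,3-dioxolan-2-yl member. The isopropyl group puts a branched carbon next to C7. At the transition state of the isopropyl member, C7-C4 is further along than O8-C5, and the two forming bonds have made 38% of their change in bond order on average at the transition state of the isopropyl member.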